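We begin with the drawing: `c1ccc2c(c1)[C@H](NC1CCCCC1)C[C:2]2=[O:1].[IrH+:3]<-1<-2<-3<-4<-5(<-[c]6(C)[c-]4([c]1(C)[c]2([c]36C)C)C)[N:7](S(=O)(C)=O)CC[NH2:4]5>>c1ccc2c(c1)[C@H](NC1CCCCC1)C[C@@H:2]2[OH:1].[Ir+:3]<-1<-2<-3<-45([N:7](S(C)(=O)=O)CC[NH:4]5)<-[c]5([c]1([c]4(C)[c-]2([c]35C)C)C)C`. The neural network potential OrbMol v2 supplied energies and coordinates. At the far end sits the benzene ring, fused to a ring that runs through the carbon carrying the cyclohexylamino group, then a methylene, then the ketone carbon C2 with O1 on it. From there we cross to the other molecule, where an ethylene bridge joins N7 to N4, the sulfonyl group sits on N7, N4 carries H4 and one further hydrogen, and Ir3 carries H3. Arrows in the drawing mark atoms through which ligands lend electrons to the metal, and neighbouring carbons with arrows are held side-on as one unit. At the start Ir3 holds pentamethylcyclopentadienyl and a mesylated ethylenediamine. The charges drawn on the metal and on its ring cancel, and the complex is neutral. What happens here is a transfer of two hydrogens, one from iridium and one from nitrogen, to a carbonyl group. By the drawing, C2-H3 and O1-H4 form, and Ir3-H3 and N4-H4 break. At the start and at the end the two molecules lie together as a single complex.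

The forecaster had the drawing, the kind of step, the method and a note on the starting form, and no number. The forecaster reasoned that the electron-rich ring made H3 fairly hydridic, while the mesyl group on N7 drew density away yet helped to support the electron-poor metal left at the end. It pictured one concerted cyclic passage outside the metal's coordination sphere, with H4 hydrogen bonded to O1 and polarising the carbonyl as H3 moved to C2, the hydride leading and the proton trailing. Losing the carbonyl's conjugation with the fused aromatic ring looked a little costly, though the flat ring seemed to let C2 pyramidalise readily, and the remote cyclohexylamino group seemed likely to deepen the start slightly through dispersion contact. The forecaster judged the barrier modest when counted from a hydrogen-bonded start. Gaining bonds to hydrogen on carbon and oxygen while losing the one to iridium and creating an unsaturated metal seemed to balance almost evenly, slightly uphill, with the alcohol held to the amido nitrogen by a hydrogen bond. At the saddle point the forecaster pictured a still-long bond from C2 to H3 and only a moderate stretch of the bond from Ir3 to H3.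

OrbMol v2 imitates ωB97M-V/def2-TZVPD; a small network taught at this level on similar steps corrected its electronic energies. The electronic energies hold no zero-point energy, and a hydrogen moves in this step. The measure is gas-phase electronic energy, from the starting minimum. The step climbs over a barrier of 20.2 kcal/mol. The start is one located arrangement of the partners, in one conformer, which need not be the lowest. For the barrier the guess came to 10.0 kcal/mol, 10.2 kcal/mol too low. The step ends 8.7 kcal/mol above its start. The forecast of 1.0 kcal/mol for end minus start proved 7.7 kcal/mol too low.

Now we chase H3 across the board. At the saddle point the hydride lies nearer to carbon than to the metal but still bridges both, and the proton is on the move. Ir3-H3 moves from 1.58 Å at the start to 1.90 Å at the saddle. The guess for Ir3-H3 at the saddle, 1.72 Å, turned out 0.18 Å too short. C2-H3 moves from 1.24 Å in the transition state to 1.10 Å at the end. For C2-H3 at the saddle point the forecast came to 1.52 Å, 0.28 Å too long. Then we turn to H4. At the start N4-H4 is 1.02 Å, at the saddle point 1.18 Å. No length is given for O1-H4 in the transition structure, where the method is less sure. At the end O1-H4 stands at 0.98 Å. O1-C2 moves from 1.22 Å at the start to 1.32 Å at the saddle point and to 1.41 Å at the end. The angle Ir3-H3-C2 is 154° in the transition structure, and at the transition state the angle N4-H4-O1 comes to 167°. Last we look at the two nitrogens on the metal. Ir3-N4 goes from 2.15 Å through 2.09 Å at the saddle to 1.99 Å, and Ir3-N7 runs from 2.14 Å through 2.08 Å at the transition state to 2.01 Å. Just this one step of the cycle was computed.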